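Which bonds have to be made and broken in `CC(=O)OC[N+:8](=[CH2:5])[B-:6](F)(F)[CH2:7]/[CH:1]=[CH:3]/C>>CC(=O)OC[N:8]([CH2:5][C@H:3](C)[CH:1]=[CH2:7])[B:6](F)F`? C3-C5 forms and C7-B6 breaks.

The step drawn here, read from left to right, is a transfer of the allyl group from boron to the imine carbon within the adduct of an allylborane with an imine, over a ring of six, giving an aminoborane.

What stands at the reacting atoms of the reactant `[CH2:5]=[N+:8](COC(C)=O)[B-:6](F)(F)[CH2:7]/[CH:1]=[CH:3]/C`? N8 carries a formal plus charge, is double-bonded to the methylene carbon C5, and bears an acetoxymethyl group and B6. B6 carries a formal minus charge and bears two fluorines and the methylene carbon C7. C7 is joined to C1, which bears one hydrogen. C3 bears one hydrogen and a methyl group, and the double bond between C1 and C3 is drawn trans.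

What happens to the remaining bonds of the ring atoms? C3-C1 drops to a single bond, C1-C7 rises to a double bond, and N8-C5 drops to a single bond.

What is new in the product `[CH2:7]=[CH:1][C@@H:3](C)[CH2:5][N:8](COC(C)=O)[B:6](F)F`? C3 is now a stereocentre bearing C5, the methyl group, one hydrogen and a vinyl group made of C1 and C7. The formal charges are gone, and B6 bears only the two fluorines and N8.

What shape do the reacting atoms take at the saddle point? Their ring of six is a chair.

Barriers from the reactant at its lowest located minimum, in electronic energy, in the gas phase, on geometries optimised at B3LYP-D3(BJ)/def2-SVP.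

Between B3LYP-D3(BJ)/def2-SVP and ωB97M-V/def2-TZVP this step's barrier moves by +3.1 kcal/mol: from 2.8 kcal/mol to 5.9 kcal/mol.

Computed alike, 192 steps of its class show a median move of +3.8 kcal/mol; between +2.8 kcal/mol and +4.7 kcal/mol fall eight of ten moves: this step lies inside that span.

For a next step computed alike, put the ωB97M-V/def2-TZVP barrier at the B3LYP-D3(BJ)/def2-SVP barrier plus the class's median, allowance 1.0 kcal/mol: among the steps counted the allowance covered eight of ten or more.

This step's own barriers, 2.8 kcal/mol at B3LYP-D3(BJ)/def2-SVP and 5.9 kcal/mol at ωB97M-V/def2-TZVP, differ by 3.1 kcal/mol; once the median is added the distance is 0.7 kcal/mol (the sum: 6.6 kcal/mol): within the allowance.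

This step is one of the 192 steps counted.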